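Take the structures as drawn, and look at which groups sit on or next to the reacting atoms: `F[C:7]([CH:5]=[CH2:6])=[CH2:3].C[C:2](c1ncco1)=[S:1]>>C[C@:2]1(c2ncco2)[CH2:3][C:7](F)=[CH:5][CH2:6][S:1]1`. The step drawn here, read from left to right, is a hetero-Diels-Alder reaction of a diene with a thiocarbonyl compound. What do you have on the left? One molecule is the diene `[CH2:6]=[CH:5][C:7](=[CH2:3])F`, a chain of four carbons running C3, C7, C5, C6, with methylene ends at C3 and C6 and a fluorine on C7, the inner carbon next to C3. The other is the thiocarbonyl compound `C[C:2](=[S:1])c1ncco1`. Its carbon C2 carries a methyl group and an oxazole ring, attached through the ring carbon between nitrogen and oxygen, and C2 is double-bonded to the sulfur S1. And on the right? You have one molecule, `C[C@:2]1(c2ncco2)[CH2:3][C:7](F)=[CH:5][CH2:6][S:1]1`, with a ring of six atoms: S1, C2, C3, C7, C5 and C6. Which bonds are new? C3-C2 forms, and C6-S1 forms. Which double bonds are gone? C2-S1 drops to a single bond, C3-C7 drops to a single bond, and C5-C6 drops to a single bond. C7-C5 rises to a double bond, and the fluorine on C7 stands at one end of it. What has become of C2? It is now a stereocentre, drawn with one configuration, bearing the methyl group, the oxazole ring, S1 and C3. The level is B3LYP-D3(BJ)/def2-SVP in the gas phase, for geometries and harmonic frequencies too; both reaction energies are taken between the separate, relaxed molecules of the two sides, the reactant side's energy being taken off the product side's; the class is one in which two molecules become one; 298.15 K, every species an ideal gas at 1 atm; the entropy term means minus the temperature times the entropy of the product side less that of the reactant side, so lost entropy shows as a plus. The electronic reaction energy of this step, -36.3 kcal/mol, becomes -18.3 kcal/mol in free energy: the correction amounts to +18.0 kcal/mol. By itself the entropy term is +15.0 kcal/mol: of two molecules' translation and rotation only one molecule's is left in the product; beside the entropy term stands +3.0 kcal/mol of zero-point energy and thermal enthalpy. Whatever the class, over 30,148 computed steps in which two molecules become one, the largest with 28 non-hydrogen atoms, the corrections centre on a median of +18.1 kcal/mol, with four in five between +16.0 kcal/mol and +19.8 kcal/mol; for a step whose class is not counted, that gives the rule by the count of molecules: electronic reaction energy plus 18.1 kcal/mol, margin 2.1 kcal/mol. That count is mostly of cycloadditions, though, and a whole class of any kind can lie outside its margin, often at about 15 kcal/mol. In this class by itself 160 steps are counted: a median correction of +17.9 kcal/mol, with four in five from +16.9 kcal/mol to +18.9 kcal/mol; this step lies inside that range. With the class known, add 17.9 kcal/mol to a further step's electronic reaction energy to get the one in free energy, with a margin of 1.0 kcal/mol, and at least four in five of the counted corrections lie that near the median; what the margin covers is the correction's spread, not the error of a reaction energy. The rule by the count of molecules, worked on this step, gives -18.2 kcal/mol where the calculation has -18.3 kcal/mol: 0.1 kcal/mol apart, inside that rule's margin of 2.1 kcal/mol. Worked with the class's median, -36.3 kcal/mol plus 17.9 kcal/mol comes to -18.4 kcal/mol, which lies 0.1 kcal/mol from the computed -18.3 kcal/mol, inside the class's margin of 1.0 kcal/mol; of the two rules neither lands nearer.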